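How far apart do two kinds of calculation put the barrier of this step, and what do I allow for on the next step of its kind?

Take the step as drawn: `C1O[C@H:7]([CH3:8])[C@@H:9]1[OH:1]>>C(O[CH:7]=[CH2:8])[CH:9]=[O:1].[H][H]`. Sorted by what happens to the bonds, this step stands with steps that start from one molecule, from two public data sets, recomputed alike, in which likewise a hydrogen-hydrogen bond forms, a carbon-carbon bond breaks, a carbon-hydrogen bond breaks, a hydrogen-oxygen bond breaks, a carbon-carbon single bond becomes a double bond and a carbon-oxygen single bond becomes a double bond. Of a structure only the changing bonds, and which of them have an atom in common, decide on membership; 8 non-hydrogen atoms is the largest member's size.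

Start with the groups at the reacting atoms. C7 bears a methyl group, whose carbon is C8, and the ring oxygen. Its neighbour C9 bears a hydroxyl group, whose oxygen is O1, and the unlabelled ring methylene. The reactant is an oxetane, a four-membered ring of three carbons and one oxygen. The bond C7-C9 breaks, and the ring opens. C8-H8 breaks, O1-H1 breaks, and H8-H1 forms, giving molecular hydrogen as a separate product. C8-C7 rises to a double bond, and C9-O1 rises to a double bond. At the saddle point the reacting atoms form a ring of six atoms. What is new in the open-chain product is a vinyl ether at one end, where C7 bears the ether oxygen and C8 is a terminal methylene, and an aldehyde at the other, where C9 bears a hydrogen and O1.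

Counted from the minimum at the reactant end of the path: electronic energies, gas phase, geometries from B3LYP-D3(BJ)/def2-SVP throughout. +9.7 kcal/mol: by so much this step's barrier moves from B3LYP-D3(BJ)/def2-SVP, 69.4 kcal/mol, to ωB97M-V/def2-TZVP, 79.1 kcal/mol. For that change the class's median is +9.6 kcal/mol over 42 steps computed alike; eight of ten lie between +7.9 kcal/mol and +10.5 kcal/mol; this step lies inside that span. With the median of the class added, the barrier at B3LYP-D3(BJ)/def2-SVP met the one at ωB97M-V/def2-TZVP within 1.7 kcal/mol in eight of ten or more of the counted steps; the same sum and allowance serve for a next step computed alike. This step's own barriers, 69.4 kcal/mol at B3LYP-D3(BJ)/def2-SVP and 79.1 kcal/mol at ωB97M-V/def2-TZVP, differ by 9.7 kcal/mol; once the median is added the distance is 0.1 kcal/mol (the sum: 79.0 kcal/mol): within the allowance. This step is itself among the 42 steps counted.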